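`COCc1cccc[n:3]1.N#C[CH2:4][Br:6]`

The bonds at stake are N3-C4 and C4-Br6, in the step `COCc1cccc[n:3]1.N#C[CH2:4][Br:6]>>COCc1cccc[n+:3]1[CH2:4]C#N.[Br-:6]`. N3 is the ring nitrogen of a six-membered azine that carries a methoxymethyl group on the ring carbon next to it, and C4 is the methylene carbon between the cyano group and bromine. N3-C4 forms and C4-Br6 breaks, so C4 exchanges one neighbour for another, N3 ends with a formal positive charge, and Br6 leaves as bromide. The step drawn here, read from left to right, is a Menshutkin-type alkylation of an azine at nitrogen by an alkyl halide.

Between the two sides lies a saddle point, and its height can be quoted in several ways. How high is it on the bare electronic surface? Where does it stand once vibrations and the standard state enter? How far does it move with the electronic method, and how far with the medium?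

A first figure needs a convention: energies are given in electronic energy at ωB97M-V/def2-TZVP//B3LYP-D3(BJ)/ma-def2-SVP (with p functions on hydrogen) in a conductor-like polarizable continuum model of acetonitrile, unless something else is named, and a barrier is counted from the separated molecules; the geometries were optimised in that medium too. The step then faces an 18.2 kcal/mol barrier in electronic energy above the separated molecules at ωB97M-V/def2-TZVP//B3LYP-D3(BJ)/ma-def2-SVP (with p functions on hydrogen) in a conductor-like polarizable continuum model of acetonitrile. The ladder of energies starts from that bare value. Its next rung is an 18.9 kcal/mol barrier in electronic energy with zero-point energy above the separated molecules at ωB97M-V/def2-TZVP//B3LYP-D3(BJ)/ma-def2-SVP (with p functions on hydrogen) in a conductor-like polarizable continuum model of acetonitrile. The enthalpy of activation is the enthalpy of the saddle point minus that of the starting molecules, at constant pressure. This rung of the ladder is a 19.1 kcal/mol barrier in enthalpy above the separated molecules at ωB97M-V/def2-TZVP//B3LYP-D3(BJ)/ma-def2-SVP (with p functions on hydrogen) in a conductor-like polarizable continuum model of acetonitrile. The following rung is a 30.3 kcal/mol barrier in free energy (harmonic, 1 atm) above the separated molecules at ωB97M-V/def2-TZVP//B3LYP-D3(BJ)/ma-def2-SVP (with p functions on hydrogen) in a conductor-like polarizable continuum model of acetonitrile. The soft vibrations can be handled another way, which gives a 31.6 kcal/mol barrier in free energy (low modes after Grimme, 1 atm) above the separated molecules at ωB97M-V/def2-TZVP//B3LYP-D3(BJ)/ma-def2-SVP (with p functions on hydrogen) in a conductor-like polarizable continuum model of acetonitrile. The standard state is the last choice on this ladder, and it yields two other values, a 28.4 kcal/mol barrier in free energy (harmonic, 1 M) above the separated molecules at ωB97M-V/def2-TZVP//B3LYP-D3(BJ)/ma-def2-SVP (with p functions on hydrogen) in a conductor-like polarizable continuum model of acetonitrile and a 29.7 kcal/mol barrier in free energy (low modes after Grimme, 1 M) above the separated molecules at ωB97M-V/def2-TZVP//B3LYP-D3(BJ)/ma-def2-SVP (with p functions on hydrogen) in a conductor-like polarizable continuum model of acetonitrile.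

Now the structures stay and the electronic method changes. Keeping the structures of the saddle point and of the minima on both sides as B3LYP-D3(BJ)/ma-def2-SVP (with p functions on hydrogen) gave them, the barrier in electronic energy above the separated molecules in a conductor-like polarizable continuum model of acetonitrile is 10.3 kcal/mol at B3LYP-D3(BJ)/ma-def2-SVP (with p functions on hydrogen), 11.0 kcal/mol at B3LYP-D3(BJ)/def2-TZVP, 18.0 kcal/mol at M06-2X/def2-TZVP and 18.2 kcal/mol at ωB97M-V/def2-TZVP.

The medium comes next, with three continuum models set against the gas phase. For the first, going from the gas phase to a conductor-like polarizable continuum model of dichloromethane at B3LYP-D3(BJ)/ma-def2-SVP (with p functions on hydrogen), both on the geometries optimised in a conductor-like polarizable continuum model of acetonitrile, in electronic energy, lowers the barrier, counted from the separated molecules, by 5.6 kcal/mol. For the second, going from the gas phase to a conductor-like polarizable continuum model of acetonitrile at B3LYP-D3(BJ)/ma-def2-SVP (with p functions on hydrogen), both on the geometries optimised in a conductor-like polarizable continuum model of acetonitrile, in electronic energy, lowers the barrier, counted from the separated molecules, by 6.3 kcal/mol. For the third, going from the gas phase to a conductor-like polarizable continuum model of water at B3LYP-D3(BJ)/ma-def2-SVP (with p functions on hydrogen), both on the geometries optimised in a conductor-like polarizable continuum model of acetonitrile, in electronic energy, lowers the barrier, counted from the separated molecules, by 6.5 kcal/mol.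

Beyond the saddle point the step arrives at `COCc1cccc[n+]1CC#N` and `[Br-]`. The step has a reaction energy in electronic energy between the minima at the two ends of the path at B3LYP-D3(BJ)/ma-def2-SVP (with p functions on hydrogen) in a conductor-like polarizable continuum model of acetonitrile that comes to -17.6 kcal/mol. The step also has a reaction energy in electronic energy between the minima at the two ends of the path at ωB97M-V/def2-TZVP//B3LYP-D3(BJ)/ma-def2-SVP (with p functions on hydrogen) in a conductor-like polarizable continuum model of acetonitrile that comes to -13.4 kcal/mol.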